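Picture yourself in the forecaster's seat. What could it see? The two drawn structures, `[CH2:6]=[CH:5][C@H:2]([O:8][C:7]#[N:4])Oc1ccccc1` on the left and `O=C=NC/C=C/Oc1ccccc1` on the right, the bonds that change, and the question. What could it not see? Any length, any energy, any bond order from the calculation.

Read the structures with me. C2 carries a phenoxy group, a vinyl group made of C5 and C6, and the cyanate group, attached through O8. Behind O8 come C7 and then N4. In the product the nitrogen sits on C6, and an isocyanate group has replaced the cyanate. So N4-C6 forms and O8-C2 breaks. C2-C5 and C7-O8 rise to double bonds, C5-C6 drops to a single bond, and N4-C7 drops from a triple to a double bond. Count the reacting atoms, C2, C5, C6, N4, C7 and O8, and you have a ring of six atoms at the transition state.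

How did the forecaster go on from there? It reasoned that the isocyanate side should be much more stable than the cyanate side. It expected that pull to keep the barrier low. The forecaster thought that the second oxygen on C2 would weaken the bond to O8. It reasoned that this ether oxygen could take up positive charge developing at C2 as O8 leaves. The forecaster argued that the enol ether of the product should add to the driving force. From both effects it expected a dissociative transition state, with the breaking of one bond advanced and the making of the other only starting. The forming distance was therefore expected to be somewhat the longer of the two. The forecaster judged that advanced breaking, delayed forming and the strong driving force would balance out to a central transition state.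

Now to the optimised saddle point, and the geometry comes before any energy. Take the breaking bond. You meet O8-C2 measuring 1.50 Å at the reactant end of the path, and further on O8-C2 measuring 2.06 Å at the transition state. On this distance, the forecast of 2.20 Å for O8-C2 came out 0.14 Å too long, which counts as a hit.

What about the new bond? The same structure has N4-C6 measuring 2.67 Å, against N4-C6 measuring 1.44 Å at the product end of the path. The blind forecast of 2.30 Å for N4-C6 at the transition state came out 0.37 Å too short.

Lengths are one way to look at the saddle point; bond orders are another. A word on definitions: bond orders are Wiberg bond orders in the IAO basis and charges are IAO charges, at B3LYP-D3(BJ)/def2-SVP. The analysis gives a bond order of 0.29 for O8-C2 at the transition state and a bond order of 0.10 for N4-C6. The rest of the ring can be read in the same way: there is a bond order of 1.24 for C2-C5, a bond order of 1.71 for C5-C6 and a bond order of 1.46 for C7-O8. How far has each of the two main bonds come? In terms of progress, O8-C2 has made 62% of its change in bond order, while N4-C6 has made 10% of its change in bond order. Put into a single figure, the two forming and breaking bonds have made 36% of their change in bond order on average. As to where the saddle point lies on the way, the blind forecast that the transition state would be central does not hold: the transition state is early.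

Look at the charges too, each atom beside itself. The leaving oxygen is O8 with a charge of -0.31 e at the reactant end of the path and then O8 with a charge of -0.45 e at the transition state. The carbon it leaves is C2 with a charge of 0.28 e at the reactant end of the path and then C2 with a charge of 0.23 e at the transition state.

Only now do we need energies. Here is the convention for them: unless something else is named, an energy here is a free energy (low modes after Grimme, 1 M) at ωB97M-V/def2-TZVP on geometries from B3LYP-D3(BJ)/def2-SVP in the gas phase, and a barrier is counted from the reactant at its lowest located minimum. For the whole step the computed result is a reaction energy of -23.5 kcal/mol in free energy (low modes after Grimme, 1 M) between the separate, relaxed molecules of the two sides at ωB97M-V/def2-TZVP//B3LYP-D3(BJ)/def2-SVP in the gas phase. How does a surrounding medium act on the climb? In the continuum treatment, going from the gas phase to the SMD (solvation model based on density) continuum model of toluene at B3LYP-D3(BJ)/def2-SVP, in electronic energy, lowers the barrier, counted from the reactant at its lowest located minimum, by 2.2 kcal/mol. For the other solvent, going from the gas phase to the SMD (solvation model based on density) continuum model of acetonitrile at B3LYP-D3(BJ)/def2-SVP, in electronic energy, lowers the barrier, counted from the reactant at its lowest located minimum, by 4.0 kcal/mol.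

And how high is the climb itself? You may ask several functionals on the same geometry. One answer is a barrier of 8.9 kcal/mol in free energy (low modes after Grimme, 1 M) above the reactant at its lowest located minimum at PBE0-D3(BJ)/def2-TZVP//B3LYP-D3(BJ)/def2-SVP in the gas phase. Another is a barrier of 14.1 kcal/mol in free energy (low modes after Grimme, 1 M) above the reactant at its lowest located minimum at M06-2X/def2-TZVP//B3LYP-D3(BJ)/def2-SVP in the gas phase. The one we keep for this case is a barrier of 12.6 kcal/mol in free energy (low modes after Grimme, 1 M) above the reactant at its lowest located minimum at ωB97M-V/def2-TZVP//B3LYP-D3(BJ)/def2-SVP in the gas phase. Set against that, the blind forecast of 19.0 kcal/mol for the barrier in free energy (low modes after Grimme, 1 M) above the reactant at its lowest located minimum at ωB97M-V/def2-TZVP//B3LYP-D3(BJ)/def2-SVP in the gas phase came out 6.4 kcal/mol too high.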